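Which carbon of the triple bond ends up on oxygen? Let us work that out from the structures. On one side you have `C[C:2](C)=[S+:5][O-:1]`: C2 carries two methyl groups and a double bond to the positively charged S5, and S5 carries the negatively charged O1. On the other side you have `FC[C:3]#[CH:8]`: a triple bond between C3, which bears the fluoromethyl group, and C8, which bears a hydrogen.

C2 and O1 are the two ends that can take up new bonds, and C3 and C8 are the two carbons that can receive them. How many ways can they pair? Two. One way is drawn here: `C[C:2](C)=[S+:5][O-:1].FC[C:3]#[CH:8]>>C[C:2]1(C)[S:5][O:1][C:3](CF)=[CH:8]1`. In it, C2-C8 forms and O1-C3 forms, and the substituted carbon lands on oxygen. The other way is this: `C[C:2](C)=[S+:5][O-:1].FC[C:3]#[CH:8]>>C[C:2]1(C)[S:5][O:1][CH:8]=[C:3]1CF`. Here C2-C3 forms and O1-C8 forms, and the substituted carbon lands on C2.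

Compare the products, `C[C:2]1(C)[CH:8]=[C:3](CF)[O:1][S:5]1` and `C[C:2]1(C)[S:5][O:1][CH:8]=[C:3]1CF`. Each has a ring of five atoms, and in each C2-S5 drops to a single bond while the triple bond is left as a double bond. What differs is the position of the fluoromethyl group in the ring.

That leaves three open questions for you. What do the two transition states look like? How high is each barrier? And where do the two transition states differ? You will need one convention along the way: the charges are IAO charges and the bond orders are of Wiberg's kind, in the IAO basis, at B3LYP-D3(BJ)/def2-SVP.

Follow the substituted carbon at oxygen path to its transition state. The reacting atoms form a ring of five atoms there, with C2-C8 at 2.14 Å and O1-C3 at 2.24 Å at the transition state of the substituted carbon at oxygen path. Now take the substituted carbon at carbon path, where the reacting atoms also form a ring of five atoms, with C2-C3 at 2.35 Å and O1-C8 at 2.03 Å at the transition state of the substituted carbon at carbon path.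

Now the energies, and you need their convention too: unless something else is named, an energy here is an electronic energy at ωB97M-V/def2-TZVP on geometries from B3LYP-D3(BJ)/def2-SVP in the gas phase and a barrier is counted from the separated molecules. What do the two paths come to? In the calculation, from the substituted carbon at oxygen path to the substituted carbon at carbon path the barrier in electronic energy above the separated molecules at ωB97M-V/def2-TZVP//B3LYP-D3(BJ)/def2-SVP in the gas phase goes up by 2.7 kcal/mol, from 20.7 kcal/mol to 23.4 kcal/mol. On those numbers, the substituted carbon at oxygen path is favoured over the substituted carbon at carbon path, of the paths computed. Set a second pair of barriers beside them: the barrier in electronic energy above the separated molecules at B3LYP-D3(BJ)/def2-SVP in the gas phase on the substituted carbon at carbon path, 13.6 kcal/mol, is higher than that on the substituted carbon at oxygen path, 10.9 kcal/mol. And the two ring products? Here the reaction energy in electronic energy between the separate, relaxed molecules of the two sides at ωB97M-V/def2-TZVP//B3LYP-D3(BJ)/def2-SVP in the gas phase on the substituted carbon at oxygen path, -50.5 kcal/mol, and that on the substituted carbon at carbon path, -50.3 kcal/mol, are about the same.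

What sets the two transition states apart? Begin with their place on the path: the transition state is early in both paths. Within the substituted carbon at carbon structure, how do the two new bonds stand? The calculation has it that at the transition state of the substituted carbon at carbon path, O1-C8 and C2-C3 are about equally far along.

Next, look at the charges, atom by atom. Start at C2, where the charge on C2 at the transition state of the substituted carbon at oxygen path, -0.08 e, and that at the transition state of the substituted carbon at carbon path, -0.10 e, are about the same. Turn to the carbons of the triple bond. You see C8 with a charge of -0.25 e at the transition state of the substituted carbon at oxygen path and C3 with a charge of 0.04 e. Beside them stand C3 with a charge of -0.12 e at the transition state of the substituted carbon at carbon path and C8 with a charge of -0.11 e. That leaves O1, the atom drawn with the formal negative charge in the reactant. Here the charge on O1 at the transition state of the substituted carbon at carbon path, -0.68 e, is more positive than that at the transition state of the substituted carbon at oxygen path, -0.73 e. Does the charge on O1 at the transition state go along with the barrier?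

In this pair the lower barrier in electronic energy above the separated molecules at ωB97M-V/def2-TZVP//B3LYP-D3(BJ)/def2-SVP in the gas phase goes with the more negative charge on O1 at the transition state.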